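Which bonds have to be made and broken in `C[Si-:6](C)[S@@H+:1]CCc1ccccc1Cl>>C[SiH:6](C)[S:1]CCc1ccccc1Cl`? Si6-H1 is the bond to make, S1-H1 the bond to break, and H1 is the atom that both bonds share. As drawn, from left to right, this step is a shift of a hydrogen from sulfur to silicon in the Lewis adduct of a silylene with a single thiol molecule, the second half of the insertion into the S-H bond, computed in the gas phase.

What do you have on the left? One molecule with two formal charges, a minus on Si6 and a plus on S1. Count the bonds at the two reacting atoms: Si6 has three there, and S1 has three as well. What sits at S1? It holds H1, it holds Si6, and it holds a two-carbon chain that ends at a benzene ring, with a chlorine atom on the ring carbon next to the point of attachment. And on the right? Again one molecule, this time with no formal charge anywhere in the drawing. The new bond Si6-H1 gives Si6 four bonds, and H1 stands there beside two methyl groups and S1. The S1-H1 bond is gone, and S1 has two bonds left, one to Si6 and one to the chain. Where does H1 end up, then? At the atom that carried the formal minus on the left.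

Throughout this class one molecule becomes another; both reaction energies are taken between the reactant and the product, each at its lowest located minimum, the reactant side's energy being taken off the product side's; energies, geometries and harmonic frequencies alike come from B3LYP-D3(BJ)/def2-SVP, gas phase. In electronic energy the reaction energy is -54.0 kcal/mol, with zero-point energy -53.0 kcal/mol: this step's correction comes to +1.0 kcal/mol. Every vibration keeps some energy even at absolute zero, its zero-point energy, and the correction is the change of that energy; as many molecules leave as entered, and what changes is how stiff the vibrations are. Whatever the class, over 17,607 computed steps in which one molecule becomes another, the largest with 26 non-hydrogen atoms, the corrections have their median at 0.0 kcal/mol; -0.9 kcal/mol to +1.9 kcal/mol holds four in five; a step of an unknown class can go by the rule by the count of molecules: its electronic reaction energy alone, with a margin of 1.9 kcal/mol. Among 141 counted steps of this class the median correction is +0.8 kcal/mol; +0.7 kcal/mol to +1.0 kcal/mol holds four in five; this step lies at the upper end of that range. With the class known, add 0.8 kcal/mol to a further step's electronic reaction energy to get the one with zero-point energy, with a margin of 0.2 kcal/mol, that range's farthest reach from its median, which covers at least four in five of the counted steps; a margin here is on the correction alone, not on the reaction energy's own accuracy. Worked on this step, the rule by the count of molecules keeps -54.0 kcal/mol; the calculation has -53.0 kcal/mol; the two lie 1.0 kcal/mol apart, inside the count's margin of 1.9 kcal/mol. With the class known, -54.0 kcal/mol plus 0.8 kcal/mol comes to -53.2 kcal/mol, which leaves 0.2 kcal/mol to the computed -53.0 kcal/mol, inside the class's margin of 0.2 kcal/mol; here the class's rule comes nearer.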